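Let us put the step on the board, `Brc1ccc(C[C:7]#[CH:9])cc1.C[B:6](Cl)[Cl:1]>>C[B:6](Cl)/[CH:9]=[C:7](/Cc1ccc(Br)cc1)[Cl:1]`, and name what has to happen: C9-B6 forms, C7-Cl1 forms and B6-Cl1 breaks. As drawn, from left to right, this step is a haloboration of an alkyne, boron and the halogen adding to one side over four centres.

Look at the atoms. B6 starts with a methyl group and two chlorines, and it ends with the methyl group, one chlorine and the new bond to C9. C9 is the terminal alkyne carbon and keeps its hydrogen. C7 carries the methylene group leading to the bromine-bearing ring, and it ends up holding Cl1. C9-C7 is a triple bond on the left and a double bond on the right.

We have one step with one saddle point. How high is it? That sounds like one question, yet the same saddle point carries several numbers, all correct. Which kind of energy do we mean? From which zero do we count?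

For a common footing, we agree on this: energies are given in electronic energy at ωB97M-V/def2-TZVP//B3LYP-D3(BJ)/def2-SVP in the gas phase, unless something else is named, and a barrier is counted from the separated molecules. In these terms the step has a barrier of 13.4 kcal/mol in electronic energy above the separated molecules at ωB97M-V/def2-TZVP//B3LYP-D3(BJ)/def2-SVP in the gas phase.

Now we walk through the kinds of energy, keeping the separated molecules as our zero and starting from that bare electronic figure. Zero-point energy is the first stop, and there we write a barrier of 14.1 kcal/mol in electronic energy with zero-point energy above the separated molecules at ωB97M-V/def2-TZVP//B3LYP-D3(BJ)/def2-SVP in the gas phase.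

Next on the board is enthalpy. The enthalpy of activation is the heat content of the saddle point minus the heat content of the starting molecules, at constant pressure. For our saddle point we write a barrier of 13.5 kcal/mol in enthalpy above the separated molecules at ωB97M-V/def2-TZVP//B3LYP-D3(BJ)/def2-SVP in the gas phase.

Free energy comes in several versions, each with its own treatment. The first version on the board is a barrier of 28.1 kcal/mol in free energy (harmonic, 1 atm) above the separated molecules at ωB97M-V/def2-TZVP//B3LYP-D3(BJ)/def2-SVP in the gas phase. For the gap between the two kinds of energy, going from electronic energy to free energy (harmonic, 1 atm) at B3LYP-D3(BJ)/def2-SVP in the gas phase raises the barrier, counted from the separated molecules, by 14.7 kcal/mol. The second version on the board is a barrier of 28.6 kcal/mol in free energy (low modes after Grimme, 1 atm) above the separated molecules at ωB97M-V/def2-TZVP//B3LYP-D3(BJ)/def2-SVP in the gas phase. The standard state is the remaining choice. Changing it turns the first version into a barrier of 26.3 kcal/mol in free energy (harmonic, 1 M) above the separated molecules at ωB97M-V/def2-TZVP//B3LYP-D3(BJ)/def2-SVP in the gas phase. The second version turns into a barrier of 26.7 kcal/mol in free energy (low modes after Grimme, 1 M) above the separated molecules at ωB97M-V/def2-TZVP//B3LYP-D3(BJ)/def2-SVP in the gas phase.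

Now the other question: from where do we count? The two partners also form a complex at the reactant end of the path, and that minimum is a zero of its own. With that minimum as the zero, we write a barrier of 18.4 kcal/mol in electronic energy above the complex of the two partners at ωB97M-V/def2-TZVP//B3LYP-D3(BJ)/def2-SVP in the gas phase. The free-energy version we carried to the end now stands at a barrier of 20.3 kcal/mol in free energy (low modes after Grimme, 1 M) above the complex of the two partners at ωB97M-V/def2-TZVP//B3LYP-D3(BJ)/def2-SVP in the gas phase.

The two zeros can also be compared directly. Counted from the complex of the two partners the barrier in electronic energy at B3LYP-D3(BJ)/def2-SVP in the gas phase is 7.3 kcal/mol higher than counted from the separated molecules. Keep basis-set superposition in mind: with a double-zeta basis, partners that sit close use each other's basis functions, so the complex and the saddle point both come out a few kcal/mol too low relative to the separated molecules.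

Where does the step lead? The step has a reaction energy in electronic energy between the minima at the two ends of the path at B3LYP-D3(BJ)/def2-SVP in the gas phase that comes to -14.7 kcal/mol. The calculation finds a reaction energy in electronic energy between the minima at the two ends of the path at ωB97M-V/def2-TZVP//B3LYP-D3(BJ)/def2-SVP in the gas phase that comes to -12.9 kcal/mol.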